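What can be read off the drawings, before any calculation? The isopropyl member is `CC(C)[N:7]=[N+:3]=[N-:5].N#C[C:4]#[C:6]C#N>>CC(C)[n:7]1[n:3][n:5][c:6](C#N)[c:4]1C#N`. The trimethylsilyl member is `C[Si](C)(C)[N:7]=[N+:3]=[N-:5].N#C[C:4]#[C:6]C#N>>C[Si](C)(C)[n:7]1[n:3][n:5][c:6](C#N)[c:4]1C#N`. In each, an azide meets a triple bond that carries a cyano group on each of its carbons, C4 and C6. The bonds that must form are N7-C4 and N5-C6, and a ring of five atoms closes through N7, N3, N5, C6 and C4. What differs? Only the group on N7: in one member a carbon is joined to N7, in the other a silicon with three methyl groups on it. The change sits directly on an atom that gains a bond, and everything else in the two reactions is identical.

What should such a change do? The forecaster reasoned that the rate should hang on how well the azide pushes electron density into the empty orbitals of the triple bond. It thought that the lone pair on N7 would be partly delocalized toward silicon, and that this would pull the filled orbital of the azide down in energy. It expected the isopropyl group to drain nothing away from the azide. The forecaster concluded that the isopropyl azide should be the better donor, and that it should have the lower barrier by a modest gap.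

For the numbers, unless something else is named, an energy here is an electronic energy at ωB97M-V/def2-TZVP on geometries from B3LYP-D3(BJ)/def2-SVP in the gas phase and a barrier is counted from the separated molecules. On the order of the two members, the blind forecast that the isopropyl member would have the lower barrier holds: the barrier in electronic energy above the separated molecules at ωB97M-V/def2-TZVP//B3LYP-D3(BJ)/def2-SVP in the gas phase for the isopropyl member, 13.1 kcal/mol, is lower than that for the trimethylsilyl member, 15.1 kcal/mol. The blind forecast of 1.5 kcal/mol for the gap by which the isopropyl member would lie below the other, both barriers taken in electronic energy above the separated molecules at ωB97M-V/def2-TZVP//B3LYP-D3(BJ)/def2-SVP in the gas phase, came out 0.5 kcal/mol too small, which counts as a hit.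

What has to be known next is how each transition state looks, atom by atom. For that, by bond order is meant the Wiberg bond order in the IAO basis, by charge the IAO charge, at B3LYP-D3(BJ)/def2-SVP. Where on the path do they stand? The transition state is early in both members. The group stands on N7. The bonds to ask about next are N7-C4, at that atom, and N5-C6, at the far end of the azide. Has either of them come a different distance in the two members? The two members are about the same in the share of its change in bond order that N7-C4 has made, the share of its change in bond order that N5-C6 has made, the charge on C4 and the charge on C6, all at the transition state.

That leaves the nitrogen ends of the azide. What charge does the atom bearing the group carry? The charge on N7 at the transition state of the isopropyl member, -0.16 e, is more positive than that at the transition state of the trimethylsilyl member, -0.38 e. At the other end of the azide, the charge on N5 at the transition state of the trimethylsilyl member, -0.15 e, is more negative than that at the transition state of the isopropyl member, -0.12 e.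

Where does the step end, once the ring is closed? In the calculation, the reaction energy in electronic energy between the separate, relaxed molecules of the two sides at ωB97M-V/def2-TZVP//B3LYP-D3(BJ)/def2-SVP in the gas phase for the isopropyl member, -76.8 kcal/mol, is lower than that for the trimethylsilyl member, -70.5 kcal/mol.

A sceptic also asks how the gap looks with each of the two methods used here. The barrier in electronic energy above the separated molecules at ωB97M-V/def2-TZVP//B3LYP-D3(BJ)/def2-SVP in the gas phase of the isopropyl member lies 2.0 kcal/mol below that of the trimethylsilyl member. The barrier in electronic energy above the separated molecules at B3LYP-D3(BJ)/def2-SVP in the gas phase for the isopropyl member, 9.4 kcal/mol, is lower than that for the trimethylsilyl member, 11.0 kcal/mol.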